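One pair of starting molecules, two ways to join them. Diazomethane, `[CH2:6]=[N+:3]=[N-:7]`, has a carbon end, C6, and a nitrogen end, N7, with N3 between them. As drawn, N3 carries the formal plus charge and N7 the formal minus charge. The alkyne `Fc1ccc([C:1]#[CH:8])cc1` also has two ends: C1 carries the fluorinated benzene ring and C8 carries a hydrogen. Each end of one molecule has to find an end of the other, and a ring of five atoms closes. What differs between the paths is who bonds to whom.

One way joins the substituted carbon to nitrogen: `[CH2:6]=[N+:3]=[N-:7].Fc1ccc([C:1]#[CH:8])cc1>>Fc1ccc([C:1]2=[CH:8][CH2:6][N:3]=[N:7]2)cc1`. Here C6-C8 forms and N7-C1 forms. The other way joins the substituted carbon to carbon: `[CH2:6]=[N+:3]=[N-:7].Fc1ccc([C:1]#[CH:8])cc1>>Fc1ccc([C:1]2=[CH:8][N:7]=[N:3][CH2:6]2)cc1`. Here C6-C1 forms and N7-C8 forms. In both products C6-N3 drops to a single bond, and the triple bond of the alkyne is drawn as a double bond. Both rings hold the same five atoms, in a different sequence. In the nitrogen-linked product, C1 has neighbours C8 and N7, and the ring carbon with two hydrogens sits next to C8. In the carbon-linked product, C1 has neighbours C8 and C6, and N7 sits next to C8.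

Three things are open. What does each transition state look like? Does one new bond run ahead of its partner? How high is each barrier, counted from the same start?

At the saddle point of each path the reacting atoms form a ring of five atoms. Take the path that links C1 to N7. The optimised structure shows C6-C8 at 2.17 Å and N7-C1 at 2.52 Å at the transition state of the substituted carbon at nitrogen path. As a yardstick for how far a bond has come, the bond orders are of Wiberg's kind, in the IAO basis, at B3LYP-D3(BJ)/def2-SVP. On that yardstick, C6-C8 has covered 33% of the way to its product bond order at the transition state of the substituted carbon at nitrogen path, and N7-C1 has covered 17% of the way to its product bond order.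

Now the path that links C1 to C6. Its optimised structure has C6-C1 at 2.26 Å and N7-C8 at 2.29 Å at the transition state of the substituted carbon at carbon path. In bond-order terms, C6-C1 has covered 29% of the way to its product bond order, and N7-C8 has covered 24% of the way to its product bond order.

With both structures in hand, the next question is their height above the shared start. What follows is electronic energy at ωB97M-V/def2-TZVP on geometries from B3LYP-D3(BJ)/def2-SVP in the gas phase, with each barrier counted from the separated molecules, wherever nothing else is named. Set side by side, the barrier in electronic energy above the separated molecules at ωB97M-V/def2-TZVP//B3LYP-D3(BJ)/def2-SVP in the gas phase on the substituted carbon at carbon path, 18.0 kcal/mol, and that on the substituted carbon at nitrogen path, 17.1 kcal/mol, are about the same. As a single gap, the barrier in electronic energy above the separated molecules at ωB97M-V/def2-TZVP//B3LYP-D3(BJ)/def2-SVP in the gas phase of the substituted carbon at nitrogen path and that of the substituted carbon at carbon path lie 0.9 kcal/mol apart, which counts as about the same. For the two paths as computed, the substituted carbon at nitrogen path and the substituted carbon at carbon path lie too close to name a winner.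

What sets the two transition states apart? One question is where each stands along its path, and here the transition state is early in both paths. Another is the balance between the two new bonds within one structure, and for this C6-C8 is further along than N7-C1 at the transition state of the substituted carbon at nitrogen path.

The two five-membered rings are different molecules, and the question of what each path delivers has its own answer: the reaction energy in electronic energy between the separate, relaxed molecules of the two sides at ωB97M-V/def2-TZVP//B3LYP-D3(BJ)/def2-SVP in the gas phase on the substituted carbon at nitrogen path, -57.8 kcal/mol, is lower than that on the substituted carbon at carbon path, -56.3 kcal/mol. The two transition states also carry a second pair of barriers, and the reader can set these beside the first pair: the barrier in electronic energy above the separated molecules at B3LYP-D3(BJ)/def2-SVP in the gas phase on the substituted carbon at nitrogen path, 13.1 kcal/mol, is lower than that on the substituted carbon at carbon path, 15.1 kcal/mol.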